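The question is what happens in the step `C[S@@:2](=[O:9])[S:5][CH2:4]c1ncco1>>C[S:2][OH:9].c1coc([CH:4]=[S:5])n1`, how high its barrier stands, how long the breaking bonds are at the transition state, and what that transition state looks like.

The forecaster pictured the sulfinyl oxygen O9 reaching back over the sulfur-sulfur bond and plucking H4 from C4, with S5-S2 giving way. The step drawn here, read from left to right, is a syn elimination of a thiosulfinate over five centres, giving a thiocarbonyl compound and a sulfenic acid. In the drawn reactant, S2 carries the methyl group, O9 and S5. S5 is joined to C4, and C4 carries H4 and the oxazole ring. H4-O9 forms, while H4-C4 and S5-S2 break. C4-S5 rises to a double bond and S2-O9 drops to a single bond, giving `CSO` and `S=Cc1ncco1`. The reacting atoms form a ring of five atoms at the transition state.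

The forecaster reasoned that the oxazole ring would conjugate with the forming carbon-sulfur double bond. It expected this to make C4 more acidic and to stabilise the developing thiocarbonyl group, and both effects should help the barrier. The forecaster argued that the cyclic transition state and the partly broken sulfur-sulfur bond would still cost energy, and it guessed a figure for the barrier from that balance. For the geometry, the forecaster expected the hydrogen to stand about midway between C4 and O9, so H4-C4 should be clearly stretched. It judged the sulfur-sulfur bond to be long and soft, and it expected S5-S2 to be stretched appreciably but short of severed. The forecaster concluded that a hydrogen caught between its two partners and a stretched but still interacting sulfur-sulfur bond would put the transition state in the middle of the path.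

The calculation now takes these points one at a time. As a convention, energies are given in free energy (low modes after Grimme, 1 M) at ωB97M-V/def2-TZVP//B3LYP-D3(BJ)/def2-SVP in the gas phase, unless something else is named, and a barrier is counted from the minimum at the reactant end of the path. For the climb out of `C[S@@](=O)SCc1ncco1`, the calculation gives a barrier in free energy (low modes after Grimme, 1 M) above the minimum at the reactant end of the path at ωB97M-V/def2-TZVP//B3LYP-D3(BJ)/def2-SVP in the gas phase that comes to 21.7 kcal/mol. The blind forecast of 25.0 kcal/mol for the barrier in free energy (low modes after Grimme, 1 M) above the minimum at the reactant end of the path at ωB97M-V/def2-TZVP//B3LYP-D3(BJ)/def2-SVP in the gas phase lies 3.3 kcal/mol over the calculated value. For the step as a whole, the path arrives at a 16.9 kcal/mol reaction energy in free energy (low modes after Grimme, 1 M) between the minima at the two ends of the path at ωB97M-V/def2-TZVP//B3LYP-D3(BJ)/def2-SVP in the gas phase.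

The geometry comes next, beginning with the carbon-hydrogen bond, where the optimised structures have H4-C4 measuring 1.10 Å at the reactant end of the path and H4-C4 measuring 1.38 Å at the transition state. The forecast of 1.38 Å for H4-C4 is exactly the calculated value and counts as a hit. The sulfur-sulfur bond then shows S5-S2 measuring 2.24 Å at the reactant end of the path and S5-S2 measuring 2.52 Å at the transition state. The forecast of 2.55 Å for S5-S2 is 0.03 Å longer than the calculated value and counts as a hit. On the oxygen side of the hydrogen, the computed path has H4-O9 measuring 1.23 Å and H4-O9 measuring 0.99 Å at the product end of the path.

The electrons of the ring can be followed atom by atom. Charges are IAO charges and bond orders are Wiberg bond orders in the IAO basis, at B3LYP-D3(BJ)/def2-SVP. The sulfur that carries the methyl group has a charge of 0.99 e on S2 at the reactant end of the path and a charge of 0.74 e on S2 at the transition state. Its oxygen partner has a charge of -0.79 e on O9 at the reactant end of the path and a charge of -0.65 e on O9 at the transition state. The migrating atom has a charge of 0.18 e on H4 at the reactant end of the path and a charge of 0.25 e on H4 at the transition state.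

The bond orders at the saddle point complete the account of the ring. The hydrogen in transit shows an H4-C4 bond order of 0.43 and an H4-O9 bond order of 0.45. Along the path H4-C4 and H4-O9 change together, and H4-C4 and H4-O9 are about equally far along at the transition state. On the sulfur-sulfur bond, the structure has an S5-S2 bond order of 0.47 at the transition state, and the bond order of H4-C4 at the transition state, 0.43, and that of S5-S2, 0.47, are about the same. The remaining two bonds of the ring show a C4-S5 bond order of 1.29 at the transition state and an S2-O9 bond order of 1.11. The path runs in one stage.

How far the step has come at its saddle point is the last question. Bond by bond, H4-O9 has made 55% of its change in bond order at the transition state, H4-C4 has made 57% of its change in bond order, and S5-S2 has made 44% of its change in bond order. The three forming and breaking bonds have made 52% of their change in bond order on average. The blind forecast that the transition state would be central holds: this is a central transition state.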